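Let us start with what the drawing tells us. In `C[Se@@:6](=[O:4])[CH2:9][CH2:1]C(F)(F)F` the selenium Se6 carries a methyl group, the oxygen O4 and the methylene carbon C9. Next along the chain comes C1, which holds the hydrogen H1 and has the trifluoromethyl group as its direct neighbour. On the product side we have `C[Se:6][OH:4]` and `FC(F)(F)[CH:1]=[CH2:9]`. Reading across the arrow, H1-O4 forms, H1-C1 breaks and C9-Se6 breaks, while C1-C9 rises to a double bond and Se6-O4 drops to a single bond. The reacting atoms C1, H1, O4, Se6 and C9 close a ring of five atoms at the transition state, and there is a single reactant molecule to count from.

Now our questions. How high is the saddle point above the reactant? And how does that height change when we move from one kind of energy to the next, or from one starting point to another?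

Before any number goes on the board we fix our convention: unless something else is named, an energy here is an electronic energy at ωB97M-V/def2-TZVP on geometries from B3LYP-D3(BJ)/def2-SVP in the gas phase, and a barrier is counted from the reactant at its lowest located minimum. For the hydrogen transfer within that ring the calculation finds a barrier in electronic energy above the reactant at its lowest located minimum at ωB97M-V/def2-TZVP//B3LYP-D3(BJ)/def2-SVP in the gas phase that comes to 21.9 kcal/mol.

We begin the walk with zero-point energy. It is the vibrational energy that a molecule keeps even in its lowest quantum state, summed over all its modes. With this term included, going from electronic energy to electronic energy with zero-point energy at B3LYP-D3(BJ)/def2-SVP in the gas phase lowers the barrier, counted from the reactant at its lowest located minimum, by 3.6 kcal/mol. We then have a barrier in electronic energy with zero-point energy above the reactant at its lowest located minimum at ωB97M-V/def2-TZVP//B3LYP-D3(BJ)/def2-SVP in the gas phase that comes to 18.3 kcal/mol. Moving on to thermal terms, going from electronic energy to enthalpy at B3LYP-D3(BJ)/def2-SVP in the gas phase lowers the barrier, counted from the reactant at its lowest located minimum, by 3.7 kcal/mol. Next on the board is the harmonic free energy, where we write a barrier in free energy (harmonic, 1 atm) above the reactant at its lowest located minimum at ωB97M-V/def2-TZVP//B3LYP-D3(BJ)/def2-SVP in the gas phase that comes to 18.7 kcal/mol. What does the standard state do for a step with one reactant molecule? At the other standard state we obtain a barrier in free energy (harmonic, 1 M) above the reactant at its lowest located minimum at ωB97M-V/def2-TZVP//B3LYP-D3(BJ)/def2-SVP in the gas phase that comes to 18.7 kcal/mol.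

What about the starting point of the count? Following the path back from the saddle point to its reactant end, we read a barrier in electronic energy above the minimum at the reactant end of the path at ωB97M-V/def2-TZVP//B3LYP-D3(BJ)/def2-SVP in the gas phase that comes to 21.9 kcal/mol.

That leaves the treatment of the low modes, and with it our computed value is a barrier in free energy (low modes after Grimme, 1 atm) above the reactant at its lowest located minimum at ωB97M-V/def2-TZVP//B3LYP-D3(BJ)/def2-SVP in the gas phase that comes to 18.5 kcal/mol.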